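Read the groups straight off the drawing: `[CH2:7]=[CH:5]COc1[c:8]c2[C@@H](CC[C@H]3[C@](C)(O3)Cc2cc1C)C>>C1[C@H]2[C@](O2)(Cc2c([c:8]3[CH2:7][CH:5]COc3c(c2)C)[C@@H](C1)C)C`. C8 is the benzene ring carbon that carries the radical, and it bears no hydrogen. On one side of it stands the ring carbon that bears the oxygen of the allyl group. On the other stands the ring carbon joined to the methyl-bearing carbon of the fused ring. The oxygen is joined through a methylene group to C5, and C5 is double-bonded to C7, a methylene end with only its hydrogens on it. A second methyl group sits on the benzene ring beside the oxygen-bearing carbon, and the fused ring holds an epoxide; neither is on a reacting atom.

The step is an attack of an aryl radical on an allyl group that closes a six-membered ring. One new bond is needed: C7-C8 forms. C7-C5 drops to a single bond, and the drawn product has its radical on C5. Nothing breaks as drawn. The new ring holds C8, the oxygen-bearing ring carbon, the oxygen, the methylene group, C5 and C7.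

How long is the new bond at the transition state, and what has become of the double bond there? The transition state shows C7-C8 measuring 2.27 Å at the saddle point, beside C7-C5 of length 1.35 Å in the transition state. The double bond of the reactant appears as C7-C5 at 1.32 Å in the path's first minimum. The finished ring has C7-C8 at 1.52 Å at the product end of the path and C7-C5 at 1.49 Å at the path's end.

How high is the climb, and where does the step finish? For the energies, the scale is gas-phase electronic energy, from the reactant-side minimum. The source of the structures and energies is the neural network potential OrbMol v2. The calculation puts the step at a barrier of 9.3 kcal/mol. The step comes with a reaction energy of -30.8 kcal/mol, from one end of the path to the other. The path was traced from a single starting conformer. The potential approximates ωB97M-V/def2-TZVPD.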